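Bonds to make and break in `C[C:8](=[O:1])[N:7](c1cccnc1)[SiH3:3]>>C/[C:8]([O:1][SiH3:3])=[N:7]\c1cccnc1`: Si3-O1 forms and Si3-N7 breaks. As drawn, from left to right, this step is a 1,3-shift of a silyl group from nitrogen to oxygen.

Left side first, for my own reference. This molecule is an acetamide with a fully substituted nitrogen: C8 carries a methyl group, is double-bonded to O1 and is single-bonded to N7. N7 has three partners: C8, Si3 and a pyridine ring. That ring is six-membered with one ring nitrogen, and N7 sits on a ring carbon with one carbon between it and the ring nitrogen. Si3 is a plain silyl group, with three hydrogens on the silicon. O1 has C8 as its one partner here.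

Right side: a silyl imidate, an isomer of the amide. O1 now has two partners, C8 and Si3. N7 has two partners, C8 and the ring carbon. Along with the silicon's change of partner, N7-C8 rises to a double bond and C8-O1 drops to a single bond. C8 on this side carries the methyl group, the silyloxy oxygen and the imine nitrogen.

A reaction energy is the difference between the reactant and the product, each at its lowest located minimum; both levels are run on one set of geometries, from B3LYP-D3(BJ)/def2-SVP; the comparison is of electronic energies in the gas phase. This step's reaction energy is 2.1 kcal/mol at B3LYP-D3(BJ)/def2-SVP and 0.6 kcal/mol at B3LYP-D3(BJ)/def2-TZVP: the reaction energy shifts by -1.5 kcal/mol. Within the class, over 198 counted steps, the shift has a median of -1.7 kcal/mol, eight of ten from -2.3 kcal/mol to -1.5 kcal/mol; among those counted, this step lies at the upper end of that span. On a further step of the class, its reaction energy at B3LYP-D3(BJ)/def2-SVP less 1.7 kcal/mol stands for the one at B3LYP-D3(BJ)/def2-TZVP, give or take 0.6 kcal/mol, that span's farthest reach from its median; it is the shift's spread that the margin measures: how near either level comes to the true value is another matter. For this step the rule yields 2.1 kcal/mol less 1.7 kcal/mol, that is 0.4 kcal/mol, where B3LYP-D3(BJ)/def2-TZVP gives 0.6 kcal/mol, 0.2 kcal/mol away, inside the margin.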